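Bonds to break in `C[C:9]1=[C:1](c2cccc(Cl)c2)[CH2:4][N:7]=[N:6][CH2:5]1>>C[C:9]([C:1](c1cccc(Cl)c1)=[CH2:4])=[CH2:5].[N:7]#[N:6]`: C4-N7 and C5-N6. The step drawn here, read from left to right, is a retro-Diels-Alder loss of dinitrogen from a 3,6-dihydropyridazine to a diene.

The left side is one molecule, `C[C:9]1=[C:1](c2cccc(Cl)c2)[CH2:4][N:7]=[N:6][CH2:5]1`, a six-membered ring running C9, C1, C4, N7, N6, C5 and back to C9. It has a double bond between C1 and C9 and another between N6 and N7. C4 and C5 are methylene carbons, each with two hydrogens: C4 is attached to C1 and N7, C5 to C9 and N6. C1 carries a phenyl ring with chlorine meta to the point of attachment, and C9 carries a methyl group.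

The right side has two molecules. One is dinitrogen, `[N:7]#[N:6]`, built from N6 and N7 alone; N6-N7 rises to a triple bond. The other is the open-chain diene `[CH2:5]=[C:9](C)[C:1](=[CH2:4])c1cccc(Cl)c1`, with the carbon chain C4, C1, C9, C5. C4-C1 rises to a double bond, C9-C5 rises to a double bond, and C1-C9 drops to a single bond. C4 and C5 are its two terminal methylene carbons, and C1 and C9 its inner carbons. No pair of atoms unbonded on the left is bonded on the right.

The energies are electronic, in the gas phase; each reaction energy is taken between the separate, relaxed molecules of the two sides; one set of geometries, optimised at B3LYP-D3(BJ)/def2-SVP, serves both levels. For this step the calculation gives a reaction energy of -32.5 kcal/mol at B3LYP/def2-SVP and of -28.8 kcal/mol at B3LYP-D3(BJ)/def2-SVP, a shift of +3.7 kcal/mol. Among the 345 steps counted for this class, the shift has its median at +3.9 kcal/mol; +3.3 kcal/mol to +5.6 kcal/mol holds eight of ten; this step, one of those counted, lies inside that span. Given a further step of the class, add 3.9 kcal/mol to the value at B3LYP/def2-SVP, and the result estimates that step's reaction energy at B3LYP-D3(BJ)/def2-SVP; 1.7 kcal/mol is the margin, as far as that span reaches from the median; it is the shift's spread that the margin measures: how near either level comes to the true value is another matter. This step by the rule: -32.5 kcal/mol plus 3.9 kcal/mol comes to -28.6 kcal/mol, against -28.8 kcal/mol at B3LYP-D3(BJ)/def2-SVP, a gap of 0.2 kcal/mol, inside the margin. With the geometries unchanged, a better level, ωB97M-V/def2-TZVP, gives this step a reaction energy of -34.7 kcal/mol.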